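`CCC(=O)[C@H:9]1[CH2:1][C:2](C(F)(F)F)=[N:8]1>>CCC(=O)/[CH:9]=[N:8]/[C:2](C(F)(F)F)=[CH2:1]`

`CC(C)(C)[C@H:9]1[CH2:1][C:2](C(F)(F)F)=[N:8]1>>CC(C)(C)/[CH:9]=[N:8]/[C:2](C(F)(F)F)=[CH2:1]`

One class holds both reactions shown: taken from left to right as drawn, either one is a four-electron ring opening of a 1-azetine.

The one change between the two reactions is the group on C9: a propanoyl group in the propanoyl member, a tert-butyl group in the tert-butyl member. The left-hand side of each reaction is a four-membered ring of C1, C2, N8 and C9, in which C1 is a methylene carbon bonded to C9, C2 carries the trifluoromethyl group, and N8 is joined to C2 by a double bond. The right-hand side is an open chain, in which the atoms run in the sequence C1, C2, N8, C9. The bond changes are the same in both members. C1-C9 breaks, and the ring is gone. C1-C2 rises to a double bond, with C1 as a methylene end. N8-C9 rises to a double bond. C2-N8 drops to a single bond. The varied group stands on C9 on both sides, directly on an atom whose bonds change: on a ring carbon on the left-hand side, and on the carbon of the N8-C9 double bond on the right-hand side.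

Gas phase and electronic energy are common to the four reaction energies; reaction energies are ranked with their signs, the more negative being the lower, and not ranked at 1.0 kcal/mol or less apart; a reaction energy is, for both members, the difference between the reactant and the product, each at its lowest located minimum, left-hand side subtracted from right-hand side; reactants and products keep the structures optimised at B3LYP-D3(BJ)/def2-SVP, at whichever level their energy is computed. At B3LYP-D3(BJ)/def2-SVP the propanoyl member shows a reaction energy of -10.0 kcal/mol, the tert-butyl member one of -9.6 kcal/mol; the two differ by 0.4 kcal/mol: too close to call. For the reaction energy at ωB97M-V/def2-TZVP the calculation returns -4.0 kcal/mol for the propanoyl member and -5.6 kcal/mol for the tert-butyl member, so that the tert-butyl member lies 1.6 kcal/mol lower. Run the tert-butyl member's reaction forwards and the propanoyl member's backwards, on paper: the energy of that exchange is the tert-butyl member's reaction energy less the propanoyl member's. Between B3LYP-D3(BJ)/def2-SVP and ωB97M-V/def2-TZVP the shifts in reaction energy are +6.0 kcal/mol for the propanoyl member, +4.0 kcal/mol for the tert-butyl member; that takes the difference from +0.4 kcal/mol to -1.6 kcal/mol: a change of 2.0 kcal/mol. For 399 pairs from 336 reactions of the class, one reaction energy shifts by 5.2 kcal/mol and a pair's difference by 0.8 kcal/mol (median sizes); in eight pairs out of ten the difference changes by 1.6 kcal/mol at most; for the 308 pairs that can be ranked at B3LYP-D3(BJ)/def2-SVP, the ranking at ωB97M-V/def2-TZVP is the same in 261, reversed in none and too close to call in 47; this pair was itself counted. On a further pair from this class, no correction is applied: the difference at B3LYP-D3(BJ)/def2-SVP is taken over at ωB97M-V/def2-TZVP, and eight times out of ten that misses by 1.6 kcal/mol or less; the lower member stays the lower in 261 of 308 pairs that can be ranked; one reaction energy alone shifts by 5.2 kcal/mol in the median, at least double the 0.8 kcal/mol of a difference; the 1.6 kcal/mol reflects how the differences scatter, not how accurate either level is. In this pair the difference changes by 2.0 kcal/mol, outside the rule's 1.6 kcal/mol; at B3LYP-D3(BJ)/def2-SVP no lower member can be named, while at ωB97M-V/def2-TZVP the tert-butyl member lies lower.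

How often such an estimate holds was counted on some computed cases of the class; for further cases it may hold less often.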